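What is the barrier of the step `CC(=O)c1cc[nH:8]c(=[S:3])c1.[OH2:5]>>CC(=O)c1cc[n:8]c([SH:3])c1.[OH2:5]`, and how does that number move with the level of theory and the medium? The answer starts at the ring. The ring has six atoms. N8 carries H8, and the ring carbon next to N8 carries S3 through a double bond. An acetyl group stands on a ring carbon, with one ring carbon between it and the carbon that bears S3. No bond of the acetyl group changes. The second molecule, `[OH2:5]`, brings O5 with H5 on it. Four bonds change. H8-N8 breaks and H8-O5 forms; O5-H5 breaks and S3-H5 forms. H8 thus passes from N8 to O5, and H5 passes from O5 to S3. On the right stands `CC(=O)c1cc[n:8]c([SH:3])c1`, where N8 has no hydrogen and S3 holds the former H5, beside a new `O` that contains H8. The step drawn here, read from left to right, is a tautomerisation by a 1,3-proton shift over one relay molecule.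

Three questions are open. How high is the saddle point of this step? What happens to that number when the same structures are taken to other levels? What happens to it when the medium is varied?

As a convention, what follows is electronic energy at ωB97M-V/def2-TZVP on geometries from B3LYP-D3(BJ)/ma-def2-SVP (with p functions on hydrogen) in a conductor-like polarizable continuum model of water wherever nothing else is named, with each barrier counted from the separated molecules; the geometries were optimised in that medium too. The calculation gives this step a barrier above the separated molecules, in electronic energy at ωB97M-V/def2-TZVP//B3LYP-D3(BJ)/ma-def2-SVP (with p functions on hydrogen) in a conductor-like polarizable continuum model of water that comes to 12.7 kcal/mol.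

Next comes the level of theory. Keeping the structures of the saddle point and of the minima on both sides as B3LYP-D3(BJ)/ma-def2-SVP (with p functions on hydrogen) gave them, the barrier in electronic energy above the separated molecules in a conductor-like polarizable continuum model of water is 11.6 kcal/mol at B3LYP-D3(BJ)/ma-def2-SVP (with p functions on hydrogen), 11.7 kcal/mol at B3LYP-D3(BJ)/def2-TZVP, 12.6 kcal/mol at M06-2X/def2-TZVP and 12.7 kcal/mol at ωB97M-V/def2-TZVP.

The question of the medium remains, and here the starting point is the gas phase. The barrier, counted from the separated molecules, rises by 8.0 kcal/mol on the way from the gas phase into a conductor-like polarizable continuum model of dichloromethane, at B3LYP-D3(BJ)/ma-def2-SVP (with p functions on hydrogen), both on the geometries optimised in a conductor-like polarizable continuum model of water, in electronic energy. For the second medium, the barrier, counted from the separated molecules, rises by 9.0 kcal/mol on the way from the gas phase into a conductor-like polarizable continuum model of acetonitrile, at B3LYP-D3(BJ)/ma-def2-SVP (with p functions on hydrogen), both on the geometries optimised in a conductor-like polarizable continuum model of water, in electronic energy. For the medium of the geometry itself, the barrier, counted from the separated molecules, rises by 9.2 kcal/mol on the way from the gas phase into a conductor-like polarizable continuum model of water, at B3LYP-D3(BJ)/ma-def2-SVP (with p functions on hydrogen), both on the geometries optimised in a conductor-like polarizable continuum model of water, in electronic energy.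

Finally, the step leads to the tautomer with S3 bearing the former H5. The step has a reaction energy between the minima at the two ends of the path, in electronic energy at B3LYP-D3(BJ)/ma-def2-SVP (with p functions on hydrogen) in a conductor-like polarizable continuum model of water that comes to 9.6 kcal/mol. It also has a reaction energy between the minima at the two ends of the path, in electronic energy at ωB97M-V/def2-TZVP//B3LYP-D3(BJ)/ma-def2-SVP (with p functions on hydrogen) in a conductor-like polarizable continuum model of water that comes to 7.5 kcal/mol.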